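`CC(C)/[CH:2]=[S+:1]/[O-:5].CNC(=O)[CH:3]=[CH2:7]`

Notes to self on this step. Bonds to make: C2-C7 forms and O5-C3 forms. Bonds that lose order as drawn: C2-S1 drops to a single bond, and C7-C3 drops to a single bond. Nothing is drawn as breaking outright, and S1-O5 is a single line on both sides of the arrow.

The reaction as drawn: `CC(C)/[CH:2]=[S+:1]/[O-:5].CNC(=O)[CH:3]=[CH2:7]>>CNC(=O)[C@@H:3]1[O:5][S:1][C@@H:2](C(C)C)[CH2:7]1`.

As drawn, from left to right, this step is a 1,3-dipolar cycloaddition of a sulfine (a thiocarbonyl oxide) to an alkene.

Reading the left side: in the sulfine, C2 is double-bonded to S1, S1 carries the formal positive charge, and O5, bonded to S1, carries the formal negative charge. C2 also bears the isopropyl group and one hydrogen. In the alkene partner, C3 and C7 are the two doubly bonded carbons: C7 is the methylene end, and C3 carries one hydrogen and the methylamide group.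

Reading the right side: C7 is now bonded to both C2 and C3, O5 to both S1 and C3, and S1 to both O5 and C2. So C2, S1, O5, C3 and C7 close a five-membered ring, and no atom is lost. The isopropyl group remains on C2 and the methylamide group remains on C3.

Conventions for everything below. Unless something else is named, an energy here is an electronic energy at B3LYP-D3(BJ)/def2-SVP in the gas phase, and a barrier is counted from the complex of the two partners. The bond orders are of Wiberg's kind, in the IAO basis.

Now along the path, from the reactant end. Watch C2-C7 and O5-C3.

At 1% of the stretch of the path in which the bonds change the electronic energy at B3LYP-D3(BJ)/def2-SVP in the gas phase is 5.9 kcal/mol above the complex of the two partners, with C2-C7 at 2.67 Å (bond order 0.06), O5-C3 at 2.66 Å (0.05).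

Where does the transition state lie? The transition state comes at 45% of the stretch of the path in which the bonds change.

How high is that point? The calculation gives a barrier of 14.7 kcal/mol in electronic energy above the complex of the two partners at B3LYP-D3(BJ)/def2-SVP in the gas phase. Beside that stands a barrier of 22.7 kcal/mol in electronic energy above the complex of the two partners at ωB97M-V/def2-TZVP//B3LYP-D3(BJ)/def2-SVP in the gas phase.

How far have the bond changes come there? Judged by how far the bond changes have come, the transition state is early.

Which of the two new bonds, C2-C7 or O5-C3, has come further at that point? At the transition state, O5-C3 is less advanced than C2-C7.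

Does the path have one stage or several? The path has a single stage.

And where along the stretch is each of the two new bonds half changed? C2-C7 is half changed at 47% of the stretch of the path in which the bonds change, and O5-C3 is half changed at 62% of that stretch.

Back to the distances at C2-C7 and O5-C3.

At 76% of the stretch of the path in which the bonds change the electronic energy at B3LYP-D3(BJ)/def2-SVP in the gas phase is 2.1 kcal/mol below the complex of the two partners, with C2-C7 at 1.65 Å (bond order 0.91), O5-C3 at 1.96 Å (0.65).

At 76% of that stretch the path is not yet at its end: the energy there lies 34.6 kcal/mol above the minimum at the product end of the path. The step has a -36.7 kcal/mol reaction energy in electronic energy between the minima at the two ends of the path at B3LYP-D3(BJ)/def2-SVP in the gas phase. Oxidised sulfur needs a larger basis than def2-SVP. This step's reaction energy is better taken from ωB97M-V/def2-TZVP, which on the same geometries gives -30.2 kcal/mol.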